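Two bonds have to be made in `Clc1cccc(/[CH:4]=[S+:8]/[O-:3])c1.C[C:1]#[C:6]C(F)F>>C[C:1]1=[C:6](C(F)F)[C@H:4](c2cccc(Cl)c2)[S:8][O:3]1`: C4-C6 and O3-C1. The step drawn here, read from left to right, is a 1,3-dipolar cycloaddition of a sulfine (a thiocarbonyl oxide) to an alkyne. The sulfine, `[O-:3]/[S+:8]=[CH:4]/c1cccc(Cl)c1`, is a chain of three atoms, C4, S8 and O3: C4 is double-bonded to S8, and S8 is single-bonded to O3, with a formal positive charge on S8 and a formal negative charge on O3. C4 carries one hydrogen and an aryl group, a phenyl ring with a chlorine meta to C4. The alkyne, `C[C:1]#[C:6]C(F)F`, has its triple bond between C1 and C6, with a methyl group on C1 and a difluoromethyl group on C6. Neither end of that triple bond carries a hydrogen. The two ends of the three-atom chain are C4 and O3, and these are the atoms that meet the alkyne: C4 meets C6, the carbon with the difluoromethyl group, and O3 meets C1, the carbon with the methyl group. At the saddle point the reacting atoms form a ring of five atoms. In the same step, C4-S8 drops to a single bond and C6-C1 drops to a double bond. O3-S8 is drawn as a single bond on both sides of the arrow. No bond is drawn as breaking: every atom of both reactants stays in the one product. The product, `C[C:1]1=[C:6](C(F)F)[C@H:4](c2cccc(Cl)c2)[S:8][O:3]1`, holds a new five-membered ring of O3, S8, C4, C6 and C1, neutral as drawn, with C1-C6 as its double bond and C4, now a stereocentre, bonded to its hydrogen, its aryl group, C6 and S8. The geometries come from B3LYP-D3(BJ)/def2-SVP; the barriers, electronic energies in the gas phase, count from the complex of the two partners. The barrier of this step: 16.0 kcal/mol at B3LYP-D3(BJ)/def2-SVP; 21.4 kcal/mol at ωB97M-V/def2-TZVP; the move, +5.4 kcal/mol. Of its class 42 steps are computed alike: for them that move has a median of +6.8 kcal/mol, and eight of ten lie between +5.9 kcal/mol and +7.6 kcal/mol: this step lies under the lower end of that span. What to allow for on a next step of this class computed alike: 0.9 kcal/mol around the barrier at B3LYP-D3(BJ)/def2-SVP with the class's median added, as in eight of ten or more of these steps. This step's own sum, 22.8 kcal/mol, misses its barrier at ωB97M-V/def2-TZVP by 1.4 kcal/mol: more than the allowance; with nothing added the two barriers lie 5.4 kcal/mol apart; this step is itself among the 42 steps counted.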